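Notes to self on the four-ring closure of `CN=O` with `O=C(O)O`, the reaction being `C[N:5]=[O:1].O[C:4](O)=[O:8]>>C[N:5]1[O:1][C:4](O)(O)[O:8]1`.

The forecaster's first thought on seeing the structures was that two double bonds would be given up for two single bonds. It reasoned that the new ring of four atoms would sit high in energy against the starting pair. From that the forecaster concluded that the two molecules should have to come close before the top of the path is reached, and that both double bonds should already be disrupted there. The saddle point was therefore expected to look like the ring and not like the starting complex.

What the drawings show, for my own bookkeeping: N5-O8 forms and O1-C4 forms, and these two new bonds close a ring of four atoms. N5 carries the methyl group. C4 carries two hydroxyl groups. N5-O1 drops to a single bond, and C4-O8 drops to a single bond as well. To fix the names, partner A is `C[N:5]=[O:1]`, which bears O1 and N5, and partner B is `[O:8]=[C:4](O)O`, which bears C4 and O8.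

On the two new bonds the forecaster reasoned from lone pairs. It thought that the nitroso oxygen would act as the nucleophile and that the carbonyl carbon would be the natural electrophile. The carbon-oxygen contact was therefore expected to be the tighter of the two at the saddle point. The forecaster pictured the carbonyl oxygen folding onto nitrogen afterwards. It argued that a nitrogen-oxygen single bond should be weak and long by nature, so it guessed a wider gap for that contact.

On the height of the climb the forecaster argued that the two hydroxyl groups would feed electron density into the carbonyl and that attack at the carbon would be harder for it. The forecaster held that a closure of both bonds in lockstep would be electronically disfavoured. The methyl group on nitrogen was expected to get in the way of the incoming oxygen. With the loss of both double bonds added, the forecaster expected the barrier to be high.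

Now the calculation, geometry before energy. The saddle point has its reacting atoms in a ring of four, and the calculation gives lengths of 1.76 Å for N5-O8 and 1.80 Å for O1-C4 at the transition state. For reference, the finished ring has N5-O8 at 1.46 Å at the product end of the path and O1-C4 at 1.44 Å. The calculation also finds a single imaginary frequency of 801i cm-1, and the path runs in one stage.

A word on definitions: the charges are IAO charges and the bond orders are of Wiberg's kind, in the IAO basis, at B3LYP-D3(BJ)/def2-SVP. At the saddle point the calculation gives a bond order of 0.59 for N5-O8 at the transition state and a bond order of 0.42 for O1-C4. These bond orders put N5-O8 ahead, so the forecaster's guess that O1-C4 would lead does not hold. The two old double bonds show a bond order of 1.22 for N5-O1 and a bond order of 1.11 for C4-O8. Averaged over the new bonds, the two forming bonds have made 55% of their change in bond order on average.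

Next the energies. As for the convention, barriers are counted from the complex of the two partners; unless something else is named they are given in electronic energy, in the gas phase, at ωB97M-V/def2-TZVP//B3LYP-D3(BJ)/def2-SVP. The calculation gives a 64.7 kcal/mol barrier in electronic energy above the complex of the two partners at ωB97M-V/def2-TZVP//B3LYP-D3(BJ)/def2-SVP in the gas phase. For the whole step it gives a reaction energy of 40.3 kcal/mol in electronic energy between the minima at the two ends of the path at ωB97M-V/def2-TZVP//B3LYP-D3(BJ)/def2-SVP in the gas phase. Splitting the saddle point into its two bent molecules, the electronic distortion energy of partner B at B3LYP-D3(BJ)/def2-SVP in the gas phase, 25.9 kcal/mol, is larger than that of partner A, 12.5 kcal/mol. The calculation puts beside these an electronic interaction energy of 15.0 kcal/mol between the two distorted partners at the transition state at B3LYP-D3(BJ)/def2-SVP in the gas phase.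

The verdicts, item by item. For the nitrogen-oxygen contact, the blind forecast of 1.95 Å for N5-O8 at the transition state came out 0.19 Å too long. For the carbon-oxygen contact, the forecast of 1.75 Å for O1-C4 came out 0.05 Å too short, which counts as a hit. On where the saddle point lies along the path, the blind forecast that the transition state would be late does not hold: the saddle point is central. On the climb itself, the blind forecast of 38.0 kcal/mol for the barrier in electronic energy above the complex of the two partners at ωB97M-V/def2-TZVP//B3LYP-D3(BJ)/def2-SVP in the gas phase came out 26.7 kcal/mol too low.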